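`CC(=O)OCC[C@@:2]1([Cl:3])[N:5]=[N:9]1`

A: The reactant holds a three-membered ring. Its atoms are C2, N5 and N9, with a double bond joining N5 and N9. C2 also carries Cl3 and a two-carbon chain that ends in an acetoxy group.

B: Write out the step for me.

A: Here it is: `CC(=O)OCC[C@@:2]1([Cl:3])[N:5]=[N:9]1>>CC(=O)OCC[C:2][Cl:3].[N:5]#[N:9]`. C2-N5 and C2-N9 both break, and C2 keeps Cl3 and the chain. N5 and N9 leave as a molecule of their own, and their bond is drawn triple in the product. The step drawn here, read from left to right, is a loss of dinitrogen from a diazirine to a carbene.

B: What is open, then? How high is the saddle point above the reactant? Does that figure stay put when the level changes, or when a medium is added?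

A: First the convention: barriers are counted from the reactant at its lowest located minimum; unless something else is named they are given in electronic energy, in the gas phase, at ωB97M-V/def2-TZVP//B3LYP-D3(BJ)/def2-SVP. For this saddle point the calculation finds a 35.8 kcal/mol barrier in electronic energy above the reactant at its lowest located minimum at ωB97M-V/def2-TZVP//B3LYP-D3(BJ)/def2-SVP in the gas phase.

B: Keep the geometries and change the level. What then?

A: The barrier in electronic energy above the reactant at its lowest located minimum in the gas phase, always with the saddle point and the minima on both sides as optimised at B3LYP-D3(BJ)/def2-SVP, comes to 35.1 kcal/mol at B3LYP-D3(BJ)/def2-SVP, 32.9 kcal/mol at B3LYP/6-31G(d), 38.7 kcal/mol at ωB97X-D/6-311+G(d,p), 42.4 kcal/mol at ωB97X-D/def2-SVP and 35.8 kcal/mol at ωB97M-V/def2-TZVP.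

B: Counted against the level that produced the geometries, what does each change do?

A: In electronic energy in the gas phase, the change from B3LYP-D3(BJ)/def2-SVP to B3LYP/6-31G(d)//B3LYP-D3(BJ)/def2-SVP lowers the barrier, counted from the reactant at its lowest located minimum, by 2.2 kcal/mol. Next, in electronic energy in the gas phase, the change from B3LYP-D3(BJ)/def2-SVP to ωB97X-D/6-311+G(d,p)//B3LYP-D3(BJ)/def2-SVP raises the barrier, counted from the reactant at its lowest located minimum, by 3.6 kcal/mol. Then, in electronic energy in the gas phase, the change from B3LYP-D3(BJ)/def2-SVP to ωB97X-D/def2-SVP//B3LYP-D3(BJ)/def2-SVP raises the barrier, counted from the reactant at its lowest located minimum, by 7.3 kcal/mol.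

B: And a continuum around the molecule?

A: The calculation covers two solvents, each with two models. Going from the gas phase to a conductor-like polarizable continuum model of acetonitrile at B3LYP-D3(BJ)/def2-SVP, in electronic energy, moves the barrier, counted from the reactant at its lowest located minimum, by 0.1 kcal/mol, which counts as about the same. With the second model of that solvent, going from the gas phase to the SMD (solvation model based on density) continuum model of acetonitrile at B3LYP-D3(BJ)/def2-SVP, in electronic energy, raises the barrier, counted from the reactant at its lowest located minimum, by 1.1 kcal/mol.

B: And the other solvent?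

A: Going from the gas phase to a conductor-like polarizable continuum model of toluene at B3LYP-D3(BJ)/def2-SVP, in electronic energy, moves the barrier, counted from the reactant at its lowest located minimum, by 0.1 kcal/mol, which counts as about the same. With its second model, going from the gas phase to the SMD (solvation model based on density) continuum model of toluene at B3LYP-D3(BJ)/def2-SVP, in electronic energy, moves the barrier, counted from the reactant at its lowest located minimum, by 0.7 kcal/mol, which counts as about the same.

B: Where does the step lead?

A: The path has a reaction energy in electronic energy between the minima at the two ends of the path at B3LYP-D3(BJ)/def2-SVP in the gas phase that comes to 11.8 kcal/mol. The step has a reaction energy in electronic energy between the minima at the two ends of the path at ωB97M-V/def2-TZVP//B3LYP-D3(BJ)/def2-SVP in the gas phase that comes to 6.8 kcal/mol.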